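`Cl[Si:2]Cl.C[SiH:5](C)c1cccc(Cl)c1`

Student: What exactly is meant by "the barrier" of this step, when I keep meeting several numbers for one and the same saddle point?

Tutor: Let us begin with the drawing. One silicon, Si2, carries two chlorine atoms and nothing else. The other silicon, Si5, carries two methyl groups, a phenyl ring with a chlorine meta to the silicon, and the hydrogen H5. Here is the reaction as drawn: `Cl[Si:2]Cl.C[SiH:5](C)c1cccc(Cl)c1>>C[Si:5](C)(c1cccc(Cl)c1)[SiH:2](Cl)Cl`. Reading across the arrow, Si2-Si5 forms, Si2-H5 forms and Si5-H5 breaks. In the product, Si2 carries both of its chlorine atoms, the former H5 and Si5, while Si5 keeps its two methyl groups and its ring.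

As drawn, from left to right, this step is an insertion of a silylene into the Si-H bond of a hydrosilane.

Between the two sides lies one saddle point, and all the barriers below belong to it. So what is open? How high does that saddle point stand? Does its height stay put when the kind of energy changes? And what happens when the level of theory changes?

We need a convention before any number, so let us settle that now. Let me fix the setting, unless another is named: electronic energy, ωB97M-V/def2-TZVP//B3LYP-D3(BJ)/def2-SVP, the gas phase, with a barrier measured from the separated molecules. The calculation finds a 13.3 kcal/mol barrier above the separated molecules, in electronic energy at ωB97M-V/def2-TZVP//B3LYP-D3(BJ)/def2-SVP in the gas phase.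

Now take the kinds of energy one at a time, starting from that bare electronic value. With zero-point energy included, the step has a 13.6 kcal/mol barrier above the separated molecules, in electronic energy with zero-point energy at ωB97M-V/def2-TZVP//B3LYP-D3(BJ)/def2-SVP in the gas phase. The enthalpy of activation is the enthalpy of the saddle point minus the enthalpy of the reactants, with zero-point and thermal energy included in both. For this step, the enthalpy entry is a 13.4 kcal/mol barrier above the separated molecules, in enthalpy at ωB97M-V/def2-TZVP//B3LYP-D3(BJ)/def2-SVP in the gas phase. Free energy is the next kind, and here the step carries a 25.3 kcal/mol barrier above the separated molecules, in free energy (harmonic, 1 atm) at ωB97M-V/def2-TZVP//B3LYP-D3(BJ)/def2-SVP in the gas phase. How are the low modes handled? That choice leads to a 26.6 kcal/mol barrier above the separated molecules, in free energy (low modes after Grimme, 1 atm) at ωB97M-V/def2-TZVP//B3LYP-D3(BJ)/def2-SVP in the gas phase. And what of the standard state? Changing it gives a 23.4 kcal/mol barrier above the separated molecules, in free energy (harmonic, 1 M) at ωB97M-V/def2-TZVP//B3LYP-D3(BJ)/def2-SVP in the gas phase. The same change, applied to the low-mode treatment, gives a 24.7 kcal/mol barrier above the separated molecules, in free energy (low modes after Grimme, 1 M) at ωB97M-V/def2-TZVP//B3LYP-D3(BJ)/def2-SVP in the gas phase.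

Now hold the geometries still and change the level of theory. Keeping the structures of the saddle point and of the minima on both sides as B3LYP-D3(BJ)/def2-SVP gave them, the barrier in electronic energy above the separated molecules in the gas phase is 12.5 kcal/mol at B3LYP-D3(BJ)/def2-SVP, 21.0 kcal/mol at B3LYP/6-31G(d), 12.6 kcal/mol at B3LYP-D3(BJ)/def2-TZVP, 12.2 kcal/mol at ωB97X-D/def2-TZVP and 13.3 kcal/mol at ωB97M-V/def2-TZVP. Each of these can be set against the level that produced the geometries. With B3LYP-D3(BJ)/def2-SVP as the reference, B3LYP/6-31G(d)//B3LYP-D3(BJ)/def2-SVP gives a barrier, counted from the separated molecules, that is 8.5 kcal/mol higher, in electronic energy in the gas phase. Next, with B3LYP-D3(BJ)/def2-SVP as the reference, B3LYP-D3(BJ)/def2-TZVP//B3LYP-D3(BJ)/def2-SVP moves the barrier, counted from the separated molecules, by no more than 0.1 kcal/mol, in electronic energy in the gas phase: the two values count as about the same. Then, with B3LYP-D3(BJ)/def2-SVP as the reference, ωB97X-D/def2-TZVP//B3LYP-D3(BJ)/def2-SVP moves the barrier, counted from the separated molecules, by no more than 0.3 kcal/mol, in electronic energy in the gas phase: the two values count as about the same.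

Finally, where does the step lead once the saddle point is passed? The path shows a -26.0 kcal/mol reaction energy between the minima at the two ends of the path, in electronic energy at B3LYP-D3(BJ)/def2-SVP in the gas phase. The step ends with a -27.7 kcal/mol reaction energy between the minima at the two ends of the path, in electronic energy at ωB97M-V/def2-TZVP//B3LYP-D3(BJ)/def2-SVP in the gas phase.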